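`O=c1o[cH:4][cH:5][cH:6][cH:2]1.c1coc([CH:1]=[CH2:7])n1>>O=C1O[C@H:4]2[CH:5]=[CH:6][C@@H:2]1[CH2:7][C@H:1]2c1ncco1`

`O=c1o[cH:4][cH:5][cH:6][cH:2]1.C1CC1[CH:1]=[CH2:7]>>O=C1O[C@H:4]2[CH:5]=[CH:6][C@@H:2]1[CH2:7][C@H:1]2C1CC1`

Each of the two reactions drawn here, read from left to right, is a Diels-Alder reaction of a 2-pyrone with an alkene.

The same pyrone, `O=c1[cH:2][cH:6][cH:5][cH:4]o1`, serves as the diene in the oxazol-2-yl member and in the cyclopropyl member: a six-membered lactone in which the ring oxygen is bonded to C4, the carbonyl carbon is bonded to C2, and C5 and C6 link these two ends of the diene. Each alkene partner has C7 as its methylene end and C1 as the carbon that bears the substituent. In both members two bonds form, C2-C7 and C4-C1, and no bond breaks as drawn. C7-C1 drops to a single bond, as do C2-C6 and C5-C4, while C6-C5 rises to a double bond. The one group that is changed stands directly on C1, an atom that gains a bond. In the oxazol-2-yl member it is a five-membered ring holding one oxygen and one nitrogen, attached through the carbon between those two atoms; in the cyclopropyl member it is a three-membered carbon ring. Each product is a bridged bicyclic lactone with C2 and C4 as bridgeheads, linked by three two-atom bridges: the lactone unit, C6-C5 and C7-C1. The group remains on C1, now bonded to C4, the bridgehead that bears the lactone oxygen.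

Two barriers that lie 1.0 kcal/mol or less apart count as too close to call; one set of geometries, from B3LYP-D3(BJ)/def2-SVP, serves both kinds of energy, and the harmonic frequencies come from there too; the two barriers have the same kind of zero: the separated molecules; the level and the medium stay the same throughout: B3LYP-D3(BJ)/def2-SVP, in the gas phase; a free energy here means 298.15 K and an ideal gas at 1 atm for every molecule; from two separated molecules a barrier in free energy also counts the free motion that is lost when the two move as one at the saddle point, which the electronic energy leaves out.

In electronic energy the calculation gives 15.4 kcal/mol for the oxazol-2-yl member and 17.6 kcal/mol for the cyclopropyl member, a gap of 2.2 kcal/mol with the oxazol-2-yl member as the lower.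

In free energy the barrier is 30.2 kcal/mol for the oxazol-2-yl member and 32.3 kcal/mol for the cyclopropyl member; the gap is 2.1 kcal/mol, and the lower barrier is the oxazol-2-yl member's.

Between electronic energy and free energy the two barriers move by +14.8 kcal/mol (the oxazol-2-yl member) and +14.7 kcal/mol (the cyclopropyl member); taken as the cyclopropyl member's barrier less the oxazol-2-yl member's, the gap is +2.2 kcal/mol in electronic energy and +2.1 kcal/mol in free energy, a move of 0.1 kcal/mol.

Across 178 counted pairs of 125 reactions in this class, a gap moves by 0.4 kcal/mol in the median where a barrier moves by 15.0 kcal/mol (sizes alone), and by 0.7 kcal/mol or less in eight pairs of ten; 128 of the pairs have a gap that is called in electronic energy: in free energy the order is kept in 116 of these, turned round in 1 and too close to call in 11; this pair is one of those counted.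

As for a further pair of this class, the gap in free energy is usually found within 0.7 kcal/mol of the gap in electronic energy; a single barrier is another matter: its median move, 15.0 kcal/mol, is at least twice the gap's, 0.4 kcal/mol; how true the harmonic treatment is lies outside these numbers.

Worked on this pair: a move of 0.1 kcal/mol, within the allowance of 0.7 kcal/mol; the oxazol-2-yl member has the lower barrier in electronic energy and in free energy alike: the order holds.

How often such an estimate holds was counted on some computed cases of the class; for further cases it may hold less often.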